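Student: How high is the barrier for this methane addition, and how does the number move when the level of theory changes?

Tutor: Start with the structures as drawn. In `C[C:7](C)=[N:6][C-:2]=[NH2+]`, C7 carries two methyl groups and a double bond to N6. N6 is joined to C2, which is drawn with a negative formal charge and a double bond to a positively charged amino nitrogen. C2 carries no hydrogen. The other molecule, `[CH4:8]`, is methane: C8 with four hydrogens, one of them H8.

Now read the product, `C[C:7](C)(/[N:6]=[CH:2]/N)[CH3:8]`. C2-H8 forms and C7-C8 forms, while C8-H8 breaks. C7 then bears three methyl groups, C7-N6 drops to a single bond, N6-C2 rises to a double bond, and the bond from C2 to the amino nitrogen drops to a single bond. Methane is thus split across the C2, N6, C7 chain: its hydrogen goes to one end and its methyl group to the other. At the saddle point the reacting atoms H8, C2, N6, C7 and C8 form a ring of five atoms.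

That leaves the open questions. How high is the climb at the level where the geometries were optimised? What do the other levels give on those same geometries? A convention comes before any energy: unless something else is named, an energy here is an electronic energy at B3LYP-D3(BJ)/def2-SVP in the gas phase, and a barrier is counted from the separated molecules.

With that settled, on the geometries optimised at B3LYP-D3(BJ)/def2-SVP, the saddle point's and those of the minima on both sides, the barrier in electronic energy above the separated molecules in the gas phase comes to 34.3 kcal/mol at B3LYP-D3(BJ)/def2-SVP, 39.3 kcal/mol at B3LYP/def2-SVP and 38.7 kcal/mol at M06-2X/def2-TZVP.

What does the dispersion term contribute? In this calculation, at B3LYP-D3(BJ)/def2-SVP, in electronic energy, the D3(BJ) dispersion term lowers the barrier, counted from the separated molecules, by 5.1 kcal/mol.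

The remaining comparison is with the other named level, and here in electronic energy in the gas phase, the change from B3LYP-D3(BJ)/def2-SVP to M06-2X/def2-TZVP//B3LYP-D3(BJ)/def2-SVP raises the barrier, counted from the separated molecules, by 4.4 kcal/mol.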